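Methane and an isocyanate. The forecaster thought at once of how hard it should be to break a carbon-hydrogen bond of methane. I set the structures down before I go on: `COC(=O)[N:7]=[C:5]=O.[CH4:1]>>COC(=O)[NH:7][C:5](=O)[CH3:1]`. To fix the names, partner A is `[CH4:1]`, which bears C1 and H1, and partner B is `COC(=O)[N:7]=[C:5]=O`, which bears C5 and N7.

What has to change can be read from the drawing. C1-C5 forms. N7-H1 forms. C1-H1 breaks. The reacting atoms C1, H1, N7 and C5 close a ring of four atoms at the transition state. The product carries an acetyl group on the nitrogen next to the ester group.

Now the forecast, step by step. The forecaster reasoned that nothing on the methyl carbon would ease the stretching of its bond to hydrogen. It reasoned that a four-membered arrangement should cost extra, with the hydrogen bridging carbon and nitrogen at sharp angles. The forecaster thought the cumulene carbon would invite attack and that the nitrogen would accept the hydrogen readily. The forecaster concluded that the barrier should be set by the hydrogen transfer. From this a very high barrier was expected. The forecaster pictured a poor hydrogen donor handing over to a good acceptor. It reasoned that the breaking bond should therefore be considerably stretched and that the new bond to nitrogen should already be fairly short. The forecaster judged that the transition state would be late.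

I turn to the calculation. I begin with geometry. At the reactant end I start from a C1-H1 distance of 1.10 Å at the reactant end of the path. The optimised saddle point has a C1-H1 distance of 1.34 Å at the transition state. On this breaking bond, the forecast of 1.45 Å for C1-H1 came out 0.11 Å too long, which counts as a hit. Next I look at the hydrogen's other contact, where the saddle point shows an N7-H1 distance of 1.36 Å. The forecast of 1.30 Å for N7-H1 came out 0.06 Å too short, which counts as a hit. The carbon-carbon contact comes with a C1-C5 distance of 1.94 Å. The motion over the saddle has a single imaginary frequency of 1793i cm-1. Within that mode, C1-H1 makes up 59% of the stretching of the three forming and breaking bonds in the imaginary mode, and N7-H1 makes up 40% of the stretching of the three forming and breaking bonds in the imaginary mode.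

Now the height. A convention is needed here: the level is M06-2X/def2-TZVP//B3LYP-D3(BJ)/def2-SVP in the gas phase and the energies are given in electronic energy, unless something else is named; a barrier is counted from the separated molecules. The climb comes out as a barrier of 68.2 kcal/mol in electronic energy above the separated molecules at M06-2X/def2-TZVP//B3LYP-D3(BJ)/def2-SVP in the gas phase. Set against that number, the blind forecast of 62.0 kcal/mol for the barrier in electronic energy above the separated molecules at M06-2X/def2-TZVP//B3LYP-D3(BJ)/def2-SVP in the gas phase came out 6.2 kcal/mol too low.

One question remains. How far have the bonds come at the saddle point? A word on terms: by bond order is meant the Wiberg bond order in the IAO basis, by charge the IAO charge, at B3LYP-D3(BJ)/def2-SVP. Bond by bond, C1-H1 stands at 62% of its change in bond order at the transition state, C1-C5 stands at 46% of its change in bond order, and N7-H1 stands at 38% of its change in bond order. Over all of them, the three forming and breaking bonds have made 49% of their change in bond order on average. As for where the saddle point lies on the path, the blind forecast that the transition state would be late does not hold: the saddle point is central.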